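Notes to self on this ketene pair, so I can rebuild the step from the drawing later.

Start with the left side. In `C[C:4](Cl)=[C:5]=O`, C4 carries a methyl group and a chlorine and is double-bonded to C5, the central carbon of that ketene, which also holds the oxygen. In `FC(F)(F)C=[C:2]=[O:7]`, C2 is the central ketene carbon and O7 is its oxygen. The other neighbour of C2 carries one hydrogen and the trifluoromethyl group.

Now the right side, `C[C@@:4]1(Cl)[C:5](=O)[O:7]/[C:2]1=C\C(F)(F)F`. C4, C5, O7 and C2 make up a four-membered ring. C4 keeps its methyl group and its chlorine, C5 keeps its oxygen as a carbonyl group, and C2 stays double-bonded to the carbon with the trifluoromethyl group. Reading the changes off the two sides: C4-C2 forms and C5-O7 forms. C4-C5 drops to a single bond, and C2-O7 drops to a single bond.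

The step drawn here, read from left to right, is a [2+2] cycloaddition of two ketenes to a 4-alkylidene beta-lactone (the diketene type).

The saddle point and the minima on both sides were optimised at B3LYP-D3(BJ)/def2-SVP in the gas phase. Each of the three other levels is a single point on those structures. Nothing moves from one level to the next, and only the energy evaluation is new.

So the open questions are these. How high does the saddle point stand above the two ketenes? What is the energy of the lactone side against the ketene side? What does each other level give for those two quantities, and how far is its barrier from the barrier at the level of the optimisation?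

Barriers are counted from the separated molecules; unless something else is named they are given in electronic energy, in the gas phase, at B3LYP-D3(BJ)/def2-SVP.

For the climb to the saddle point, the calculation finds a barrier of 12.5 kcal/mol in electronic energy above the separated molecules at B3LYP-D3(BJ)/def2-SVP in the gas phase. The whole step comes with a reaction energy in electronic energy between the separate, relaxed molecules of the two sides at B3LYP-D3(BJ)/def2-SVP in the gas phase that comes to -32.0 kcal/mol.

On to the single points, one level after another. Two of them carry the same basis set, and I keep those two side by side.

What height does M06-2X/def2-TZVP assign to this saddle point? This level has a barrier of 15.8 kcal/mol in electronic energy above the separated molecules at M06-2X/def2-TZVP//B3LYP-D3(BJ)/def2-SVP in the gas phase. For the whole step, it has a reaction energy in electronic energy between the separate, relaxed molecules of the two sides at M06-2X/def2-TZVP//B3LYP-D3(BJ)/def2-SVP in the gas phase that comes to -30.2 kcal/mol. Going from B3LYP-D3(BJ)/def2-SVP to M06-2X/def2-TZVP//B3LYP-D3(BJ)/def2-SVP, in electronic energy in the gas phase, raises the barrier, counted from the separated molecules, by 3.4 kcal/mol.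

And PBE0-D3(BJ)/def2-TZVP? Here the saddle point comes with a barrier of 12.2 kcal/mol in electronic energy above the separated molecules at PBE0-D3(BJ)/def2-TZVP//B3LYP-D3(BJ)/def2-SVP in the gas phase. The two sides of the step are separated by a reaction energy in electronic energy between the separate, relaxed molecules of the two sides at PBE0-D3(BJ)/def2-TZVP//B3LYP-D3(BJ)/def2-SVP in the gas phase that comes to -34.3 kcal/mol. Going from B3LYP-D3(BJ)/def2-SVP to PBE0-D3(BJ)/def2-TZVP//B3LYP-D3(BJ)/def2-SVP, in electronic energy in the gas phase, moves the barrier, counted from the separated molecules, by 0.3 kcal/mol, which counts as about the same.

One level is left, the one with a different basis set. The saddle point now carries a barrier of 15.5 kcal/mol in electronic energy above the separated molecules at ωB97X-D/6-311+G(d,p)//B3LYP-D3(BJ)/def2-SVP in the gas phase. For the whole step, the calculation has a reaction energy in electronic energy between the separate, relaxed molecules of the two sides at ωB97X-D/6-311+G(d,p)//B3LYP-D3(BJ)/def2-SVP in the gas phase that comes to -31.4 kcal/mol. Going from B3LYP-D3(BJ)/def2-SVP to ωB97X-D/6-311+G(d,p)//B3LYP-D3(BJ)/def2-SVP, in electronic energy in the gas phase, raises the barrier, counted from the separated molecules, by 3.0 kcal/mol.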